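The forecaster thought of a furan ring in disguise when it saw this step: `COC(=O)O[C:6]1=[C:8](C(=O)OC)[C@H:4]2O[C@@H:9]1[CH:1]=[CH:2]2>>COC(=O)O[c:6]1[c:8](C(=O)OC)[cH:4]o[cH:9]1.[CH:2]#[CH:1]`. As drawn, from left to right, this step is a retro-Diels-Alder loss of an alkyne from a 7-oxanorbornadiene to a furan.

What can be read off the drawing with certainty? The reactant is bicyclic, with an oxygen bridge between the carbons C4 and C9. One carbon path from C4 to C9 runs through C8 and C6, which share a double bond. The other runs through C2 and C1, which share a double bond as well. C6 carries the carbonate group and C8 carries the ester group, while C1 and C2 carry only hydrogen. The bonds that have to break are C4-C2 and C9-C1. C1 and C2 leave as acetylene, and the oxygen bridge ends up as the ring oxygen of the furan.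

What would someone with these structures alone make of the step? The forecaster reasoned that the furan would be a gain on the product side. It argued that acetylene was a high-energy fragment to expel, so the step should be uphill in electronic energy. The forecaster concluded that such a step would have a late transition state. Both breaking bonds were expected to be long there and still short of full separation. The forecaster reasoned that the ester group on C8 and the carbonate oxygen on C6 would polarise the developing furan. It expected a slight difference in length between C4-C2 and C9-C1 from that polarisation. The forecaster argued that the bonds next to the oxygen bridge were weakened. It reasoned that this weakening and the gain in forming the furan would lower the barrier.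

Each of these claims needs a number. What do the two breaking bonds measure at the start? The optimised reactant has a C4-C2 distance of 1.55 Å at the reactant end of the path and a C9-C1 distance of 1.55 Å. And at the saddle point? The calculation finds a C4-C2 distance of 2.10 Å at the transition state; the forecast of 2.18 Å for C4-C2 is 0.08 Å longer than the calculated value and counts as a hit. For the other breaking bond the same structure has a C9-C1 distance of 2.21 Å. The forecast of 2.26 Å for C9-C1 is 0.05 Å longer than the calculated value and counts as a hit. C9-C1 at the transition state, 2.21 Å, is longer than C4-C2, 2.10 Å.

Lengths alone give no cost, and a cost needs a convention. One thing has to be fixed now: unless something else is named, an energy here is an electronic energy at ωB97M-V/def2-TZVP on geometries from B3LYP-D3(BJ)/def2-SVP in the gas phase, and a barrier is counted from the minimum at the reactant end of the path. What separates the two ends of the path? Across the whole step the calculation has a reaction energy of 14.6 kcal/mol in electronic energy between the minima at the two ends of the path at ωB97M-V/def2-TZVP//B3LYP-D3(BJ)/def2-SVP in the gas phase. And how high is the pass between them? The computed answer is a barrier in electronic energy above the minimum at the reactant end of the path at ωB97M-V/def2-TZVP//B3LYP-D3(BJ)/def2-SVP in the gas phase that comes to 43.5 kcal/mol. The blind forecast of 33.0 kcal/mol for the barrier in electronic energy above the minimum at the reactant end of the path at ωB97M-V/def2-TZVP//B3LYP-D3(BJ)/def2-SVP in the gas phase lies 10.5 kcal/mol under the calculated value.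

Does the path pause anywhere on its way over that pass? The path runs in one stage.

That leaves the look of the saddle point, and lengths are a poor guide to it on their own. Charges are IAO charges and bond orders are Wiberg bond orders in the IAO basis, at B3LYP-D3(BJ)/def2-SVP. Where does the charge sit on the carbons that leave? On these the reactant has C1 with a charge of -0.15 e at the reactant end of the path and C2 with a charge of -0.15 e. The saddle point has C1 with a charge of -0.21 e at the transition state and C2 with a charge of -0.21 e. And on the bridgehead carbons? The reactant has C4 with a charge of 0.09 e at the reactant end of the path and C9 with a charge of 0.07 e. The saddle point has C4 with a charge of 0.08 e at the transition state and C9 with a charge of 0.02 e.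

What is left of the bonds themselves? The saddle point has a C4-C2 bond order of 0.41 and a C9-C1 bond order of 0.36. Around the ring that stays, the same structure has a C4-C8 bond order of 1.25, a C6-C9 bond order of 1.29 and a C8-C6 bond order of 1.40. The departing pair of carbons shows a C1-C2 bond order of 2.50.

How far along does that put the breaking bonds? C4-C2 stands at 58% of its change in bond order, and C9-C1 stands at 63% of its change in bond order. On average the two breaking bonds stand at 60% of their change in bond order. Which end of the path does the saddle point stand nearer? The blind forecast that the transition state would be late holds: this is a late transition state.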